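I start with what is drawn: `[CH2:9]=[CH:1]/[CH:5]=[CH:4]\[CH:6]=[CH:3]/F` and `[CH2:9]=[CH:1]/[CH:5]=[CH:4]\[CH:6]=[CH:3]/Cl`. Each is an open chain of six carbons with three double bonds. C3 stands at one end and C9, a methylene end, stands at the other. The fluoro member carries fluorine on C3. The chloro member carries chlorine on the same carbon, and that is the one change. C9-C3 forms, so a six-membered ring closes. C3 gains a bond, which puts the halogen directly on a reacting atom. C1-C5 and C4-C6 rise to double bonds. C9-C1, C5-C4 and C6-C3 drop to single bonds.

What would the halogen do to the barrier? The forecaster pictured the halogen passing close to the hydrogens of C9 as the two ends approached. It reasoned that the larger chlorine would meet a stronger repulsion there. The forecaster also argued that fluorine would stabilise C3 as that carbon turned tetrahedral. It thought chlorine would offer this help more weakly. The forecaster concluded that the fluoro barrier would lie below the chloro one. It also guessed a figure for the gap between them.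

Unless something else is named, an energy here is an electronic energy at ωB97M-V/def2-TZVP on geometries from B3LYP-D3(BJ)/def2-SVP in the gas phase, and a barrier is counted from the reactant at its lowest located minimum. On the order of the two members: the blind forecast that the fluoro member would have the lower barrier holds: the barrier in electronic energy above the reactant at its lowest located minimum at ωB97M-V/def2-TZVP//B3LYP-D3(BJ)/def2-SVP in the gas phase for the fluoro member, 33.0 kcal/mol, is lower than that for the chloro member, 36.7 kcal/mol. The blind forecast of 2.0 kcal/mol for the gap by which the fluoro member would lie below the other, both barriers taken in electronic energy above the reactant at its lowest located minimum at ωB97M-V/def2-TZVP//B3LYP-D3(BJ)/def2-SVP in the gas phase, came out 1.7 kcal/mol too small, which counts as a hit.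

I write down the effect of the one change on C3. The barrier in electronic energy above the reactant at its lowest located minimum at ωB97M-V/def2-TZVP//B3LYP-D3(BJ)/def2-SVP in the gas phase of the fluoro member lies 3.7 kcal/mol below that of the chloro member.

Now I go to the transition states. Bond orders are Wiberg bond orders in the IAO basis and charges are IAO charges, at B3LYP-D3(BJ)/def2-SVP. The transition state is early in both members.

I ask about C3 next, the carbon that holds the halogen. The charge on C3 at the transition state of the chloro member, -0.14 e, is more negative than that at the transition state of the fluoro member, 0.15 e.

Then I move to C9, the other end of the new bond. The fluoro member shows a charge of -0.30 e on C9 at the transition state of the fluoro member. The chloro member shows a charge of -0.28 e on C9 at the transition state of the chloro member.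

Where does the step end? The reaction energy in electronic energy between the separate, relaxed molecules of the two sides at ωB97M-V/def2-TZVP//B3LYP-D3(BJ)/def2-SVP in the gas phase for the chloro member, -20.5 kcal/mol, and that for the fluoro member, -20.6 kcal/mol, are about the same.

One more pair of barriers remains for me to set down. The barrier in electronic energy above the reactant at its lowest located minimum at B3LYP-D3(BJ)/def2-SVP in the gas phase for the chloro member, 34.8 kcal/mol, is higher than that for the fluoro member, 31.3 kcal/mol.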